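Bonds to make and break in `O=C(CC[N:6]1CCc2c([C@@H]1C1CCCCC1)cccc2)NO.C([CH2:4][Cl:9])(=O)NC>>CNC(=O)[CH2:4][N@@+:6]1(CCC(=O)NO)CCc2ccccc2[C@@H]1C1CCCCC1.[Cl-:9]`: N6-C4 forms, C4-Cl9 breaks. The step is a substitution of halide by a tertiary amine.

What sits around the reacting atoms? N6 carries three carbons: two in its ring and one in a chain that bears the hydroxamic acid group. One of the ring carbons on N6 also holds the cyclohexyl group and is joined to the benzene ring. In the chloroacetamide, C4 is a methylene between Cl9 and the amide carbonyl. Both reactants are neutral as drawn. In the product N6 bears four carbons and a formal positive charge, and Cl9 is a chloride anion.

Open questions: how long are the two bonds at the saddle point, how much of each is left or made there, which partner gives electrons, and how high is the step?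

Reference lengths: the reactant side has a C4-Cl9 distance of 1.78 Å at the reactant end of the path, and the product side has N6-C4 at 1.51 Å at the product end. How long are the two reacting bonds in the saddle-point structure? The calculation shows N6-C4 of length 2.02 Å and C4-Cl9 at 2.34 Å at the saddle.

Note to self: GFN2-xTB yielded charges and Wiberg bond orders. In those terms, what do the same two bonds look like? The same structure carries a bond order of 0.39 for N6-C4 in the transition structure and a bond order of 0.46 for C4-Cl9.

Which way does the charge go between the two partners? The substrate has given up charge at the transition state, and the chloroacetamide has taken up charge at the saddle point.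

Now the height of the step.

Energies and coordinates were taken from OrbMol v2, which is a neural network potential.

Energies are gas-phase electronic energy, counted from the partners' complex, where nothing else is named.

This step comes out with a 33.7 kcal/mol barrier. The barrier belongs to a single initial conformer. The potential imitates ωB97M-V/def2-TZVPD.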